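On seeing `[H]/[N:6]=[C:3]([OH:9])\[CH:4]=[C:7](/C)N` beside `C[C:7](N)([OH:9])[CH:4]=[C:3]=[NH:6]`, the forecaster thought of an intramolecular shift of a hydroxyl group from one end of a three-carbon chain to the other. The drawn structures fix the bookkeeping. O9 sits on C3, the carbon that also carries the imine nitrogen N6. C7 carries a methyl group and an amino group. Between them stands C4. In the product the hydroxyl group stands on C7, which has become a saturated carbon, and C3 is doubly bonded to C4 on one side and to N6 on the other. C7-O9 forms and C3-O9 breaks. The reacting atoms C3, C4, C7 and O9 must close a ring of four atoms at the transition state.

The forecaster reasoned that a shift through so small a ring should be costly. It thought that the amino group on C7 would push electron density toward the arriving oxygen, and that N6 would take up the density left behind on C3. The forecaster argued that this push and pull should make the shift cheaper than it would be in a bare hydrocarbon. The forecaster judged that the product would give up the conjugation of the reactant, so that the step should cost energy overall. On the geometry, the forecaster pictured an oxygen bridging two carbons held apart by a third, and it expected both partial bonds to be stretched well beyond ordinary single bonds. The forecaster guessed that the breaking bond would be the longer of the two. The forecaster concluded that the transition state should be called central.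

The calculation locates a saddle point with a single imaginary frequency of 524i cm-1, and the path runs in one stage. In the reactant the calculation gives a C3-O9 distance of 1.36 Å at the reactant end of the path, and in the product a C7-O9 distance of 1.43 Å at the product end of the path. At the saddle point the oxygen bridges the two carbons, where C7-O9 at the transition state, 1.73 Å, and C3-O9, 1.72 Å, are about the same. A word on definitions comes before the electronic picture: charges are IAO charges and bond orders are Wiberg bond orders in the IAO basis, at B3LYP-D3(BJ)/def2-SVP. The calculation gives a bond order of 0.56 for C7-O9 at the transition state and a bond order of 0.53 for C3-O9. Along the carbon chain it gives a bond order of 1.03 for C7-C4, a bond order of 1.47 for C3-C4 and a bond order of 1.83 for C3-N6. As a measure of position, on average the two forming and breaking bonds stand at 55% of their change in bond order, and the calculation gives a synchronicity of 0.90 at the transition state. The charge on the receiving carbon goes from 0.17 e on C7 at the reactant end of the path to 0.33 e on C7 at the transition state. For the migrating oxygen the calculation gives -0.49 e on O9 at the reactant end of the path and -0.48 e on O9 at the transition state.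

The question of cost needs a convention: unless something else is named, an energy here is an electronic energy at ωB97M-V/def2-TZVP on geometries from B3LYP-D3(BJ)/def2-SVP in the gas phase, and a barrier is counted from the minimum at the reactant end of the path. For the hydroxyl shift the calculation gives a barrier of 61.9 kcal/mol in electronic energy above the minimum at the reactant end of the path at ωB97M-V/def2-TZVP//B3LYP-D3(BJ)/def2-SVP in the gas phase. For the step as a whole it gives a reaction energy of 24.0 kcal/mol in electronic energy between the minima at the two ends of the path at ωB97M-V/def2-TZVP//B3LYP-D3(BJ)/def2-SVP in the gas phase.

The guesses can now be taken one by one. On the height of the saddle point, the blind forecast of 45.0 kcal/mol for the barrier in electronic energy above the minimum at the reactant end of the path at ωB97M-V/def2-TZVP//B3LYP-D3(BJ)/def2-SVP in the gas phase came out 16.9 kcal/mol too low. For the new bond to the oxygen, the blind forecast of 1.88 Å for C7-O9 at the transition state came out 0.15 Å too long, which counts as a hit. For the old bond, the forecast of 1.95 Å for C3-O9 came out 0.23 Å too long. As to where the saddle point lies along the path, the blind forecast that the transition state would be central holds: the saddle point is central.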